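`[CH2:3]=[N+:6]=[N-:8].CN(C)[C:7]#[N:4]`

Start with C3-C7 and N8-N4, the two bonds you have to make in this reaction: `[CH2:3]=[N+:6]=[N-:8].CN(C)[C:7]#[N:4]>>CN(C)[C:7]1=[N:4][N:8]=[N:6][CH2:3]1`. The step drawn here, read from left to right, is a 1,3-dipolar cycloaddition of a diazo compound to a nitrile. What are you looking at on the left? One molecule is diazomethane, a chain of C3, N6 and N8, with two hydrogens on C3, a formal plus charge on N6 and a formal minus charge on N8. The other is dimethylcyanamide, whose cyano carbon C7 carries a dimethylamino group and is triply bonded to the terminal nitrogen N4. And on the right? You have one neutral molecule, a ring of five atoms that holds both new bonds. N4 and N8 carry no substituent. Which bonds are gone? None outright: C3-N6 drops to a single bond, and C7-N4 drops to a double bond. The formal charges on N6 and N8 are gone from the drawing. Only the level of the energy changes: the geometries are those of B3LYP-D3(BJ)/def2-SVP; electronic energies in the gas phase are used throughout; each reaction energy is taken between the separate, relaxed molecules of the two sides. At B3LYP-D3(BJ)/def2-SVP this step's reaction energy is -24.3 kcal/mol; at B3LYP-D3(BJ)/def2-TZVP it is -19.9 kcal/mol: the reaction energy shifts by +4.4 kcal/mol. In this class, with 63 steps counted, the median shift is +4.6 kcal/mol and eight of ten fall between +3.6 kcal/mol and +6.5 kcal/mol; this step, one of those counted, lies inside that span. With a further step of this class in hand, the class's rule gives its reaction energy at B3LYP-D3(BJ)/def2-TZVP as the one at B3LYP-D3(BJ)/def2-SVP plus 4.6 kcal/mol, usually to within 1.9 kcal/mol (how far the span above reaches from its median); it is the shift's spread that the margin measures: how near either level comes to the true value is another matter. For this step the rule yields -24.3 kcal/mol plus 4.6 kcal/mol, that is -19.7 kcal/mol, where B3LYP-D3(BJ)/def2-TZVP gives -19.9 kcal/mol, 0.2 kcal/mol away, inside the margin.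

How often such an estimate holds was counted on some computed cases of the class; for further cases it may hold less often.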